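Start with what you can read straight off the drawing, and take the partners one at a time. Here is the step: `[CH2:6]=[NH+:5][CH2-:2].N#CC[C:3]1=[CH:7]CCCC1>>N#CC[C@@:3]12CCCC[C@@H:7]1[CH2:2][NH:5][CH2:6]2`.

The smaller partner is a chain of three heavy atoms. Look at its middle atom, N5: it bears one hydrogen and a formal plus charge, and it is double-bonded to C6, a methylene end. On its other side N5 is singly bonded to C2, a second methylene end, and C2 bears the formal minus charge. You will find no other group on this chain.

The other partner is a six-membered ring with one double bond in it. That double bond is C3-C7. Now read off the neighbours. C3 bears the side chain, a methylene that ends in the cyano group, and C3 is also tied to a ring methylene. C7 bears one hydrogen and a ring methylene. So the two ends of the double bond differ: C3 has no hydrogen, C7 has one.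

Now pair the atoms up as the drawing does. C6 meets C3 and C2 meets C7, so C6-C3 forms and C2-C7 forms: two new carbon-carbon bonds. C6-N5 drops to a single bond, and C3-C7 drops to a single bond. N5 keeps its hydrogen, C3 keeps its side chain and C7 keeps its hydrogen. The product holds a five-membered ring with the nitrogen in it, fused to the six-membered ring.

The step drawn here, read from left to right, is a 1,3-dipolar cycloaddition of an azomethine ylide to an alkene. The ring that holds the reacting double bond sits under the dipole's middle atom, and the group on that ring's reacting carbon points away from that atom.

A word on conventions, so that you can read what comes: the level is B3LYP-D3(BJ)/def2-SVP in the gas phase, the energies are given in electronic energy and a barrier is counted from the complex of the two partners, unless something else is named. Also, by bond order is meant the Wiberg bond order in the IAO basis.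

Watch the pairs C6-C3 and C2-C7 as you go along the path: 24% of the way along the stretch of the path in which the bonds change, the electronic energy at B3LYP-D3(BJ)/def2-SVP in the gas phase lies 3.7 kcal/mol above the complex of the two partners; C6-C3 measures 2.64 Å (bond order 0.15), C2-C7 measures 2.58 Å (0.16).

How high is the summit of the path? The calculation gives a barrier of 4.1 kcal/mol in electronic energy above the complex of the two partners at B3LYP-D3(BJ)/def2-SVP in the gas phase. Beside it stands a barrier of 5.4 kcal/mol in electronic energy above the complex of the two partners at ωB97M-V/def2-TZVP//B3LYP-D3(BJ)/def2-SVP in the gas phase.

Where does the transition state lie? The transition state comes at 33% of the stretch of the path in which the bonds change.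

How far have the two forming bonds come there? The two forming bonds have made 22% of their change in bond order at the transition state, on average: by that measure (under 40% early, over 60% late) it is early; where it lies on the way, in per cent of the stretch, is another measure. The path runs in one stage.

Take C6-C3 and C2-C7 once more: 96% of the way along the stretch of the path in which the bonds change, the electronic energy at B3LYP-D3(BJ)/def2-SVP in the gas phase lies 44.6 kcal/mol below the complex of the two partners; C6-C3 measures 1.78 Å (bond order 0.88), C2-C7 measures 1.70 Å (0.92).

The path goes on beyond the point at 96% of that stretch: the energy there is still 15.6 kcal/mol above the minimum at the product end of the path. For the whole step the calculation finds a reaction energy that comes to -60.2 kcal/mol in electronic energy between the minima at the two ends of the path at B3LYP-D3(BJ)/def2-SVP in the gas phase. On the same geometries the more reliable ωB97M-V/def2-TZVP gives this step a reaction energy of -69.0 kcal/mol.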